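How high is the barrier of the step `CO[C:3]([CH:5]=[CH2:2])=[CH2:4].[CH2:7]=[CH2:6]>>CO[C:3]1=[CH:5][CH2:2][CH2:7][CH2:6][CH2:4]1`, and what does that word stand for here?

The methoxy group sits on C3, which is bonded to C4 and C5. C2 and C4 carry only hydrogens, and so do C6 and C7 of ethylene. C2-C7 and C4-C6 form and close a ring of six atoms. C5-C3 rises to a double bond, while C2-C5, C3-C4 and C7-C6 each drop to a single bond.

The step drawn here, read from left to right, is a Diels-Alder reaction.

The forecaster reasoned that ethylene is unactivated and that the diene must pay a small price to adopt the conformation needed for reaction. The forecaster expected the electron-releasing methoxy group to help only slightly, with no acceptor on ethylene. The forecaster reasoned that this group should add negligible cost, because C3 forms no new bond. The barrier should then lie somewhat below that of the parent reaction. The forecaster reasoned that trading three pi bonds for two sigma bonds and one pi bond should release a great deal of energy. The forecaster judged that the methoxy group should change this only slightly.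

What follows is electronic energy at ωB97M-V/def2-TZVP on geometries from B3LYP-D3(BJ)/def2-SVP in the gas phase wherever nothing else is named, with each barrier counted from the separated molecules.

The calculation gives a barrier of 25.1 kcal/mol in electronic energy above the separated molecules at ωB97M-V/def2-TZVP//B3LYP-D3(BJ)/def2-SVP in the gas phase. The blind forecast of 22.0 kcal/mol for the barrier in electronic energy above the separated molecules at ωB97M-V/def2-TZVP//B3LYP-D3(BJ)/def2-SVP in the gas phase was 3.1 kcal/mol too low.

Going from electronic energy to electronic energy with zero-point energy at B3LYP-D3(BJ)/def2-SVP in the gas phase raises the barrier, counted from the separated molecules, by 2.1 kcal/mol. The corrected figure is a barrier of 27.1 kcal/mol in electronic energy with zero-point energy above the separated molecules at ωB97M-V/def2-TZVP//B3LYP-D3(BJ)/def2-SVP in the gas phase.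

The enthalpy of activation is the heat taken up at constant pressure in going from the separated molecules to the saddle point. Going from electronic energy to enthalpy at B3LYP-D3(BJ)/def2-SVP in the gas phase moves the barrier, counted from the separated molecules, by 0.9 kcal/mol, which counts as about the same. The step then shows a barrier of 25.9 kcal/mol in enthalpy above the separated molecules at ωB97M-V/def2-TZVP//B3LYP-D3(BJ)/def2-SVP in the gas phase.

Going from electronic energy to free energy (harmonic, 1 atm) at B3LYP-D3(BJ)/def2-SVP in the gas phase raises the barrier, counted from the separated molecules, by 13.3 kcal/mol. The harmonic treatment yields a barrier of 38.3 kcal/mol in free energy (harmonic, 1 atm) above the separated molecules at ωB97M-V/def2-TZVP//B3LYP-D3(BJ)/def2-SVP in the gas phase. Treating the low modes differently yields a barrier of 38.5 kcal/mol in free energy (low modes after Grimme, 1 atm) above the separated molecules at ωB97M-V/def2-TZVP//B3LYP-D3(BJ)/def2-SVP in the gas phase.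

The standard state is the remaining choice. The harmonic route now arrives at a barrier of 36.4 kcal/mol in free energy (harmonic, 1 M) above the separated molecules at ωB97M-V/def2-TZVP//B3LYP-D3(BJ)/def2-SVP in the gas phase. The Grimme route arrives at a barrier of 36.6 kcal/mol in free energy (low modes after Grimme, 1 M) above the separated molecules at ωB97M-V/def2-TZVP//B3LYP-D3(BJ)/def2-SVP in the gas phase.

The step leads to the ring `COC1=CCCCC1`. The path has a reaction energy in electronic energy between the minima at the two ends of the path at B3LYP-D3(BJ)/def2-SVP in the gas phase that comes to -37.1 kcal/mol. The same path also has a reaction energy in electronic energy between the minima at the two ends of the path at ωB97M-V/def2-TZVP//B3LYP-D3(BJ)/def2-SVP in the gas phase that comes to -37.0 kcal/mol. The two sides have a reaction energy in electronic energy between the separate, relaxed molecules of the two sides at ωB97M-V/def2-TZVP//B3LYP-D3(BJ)/def2-SVP in the gas phase that comes to -47.9 kcal/mol. The blind forecast of -40.0 kcal/mol for the reaction energy in electronic energy between the separate, relaxed molecules of the two sides at ωB97M-V/def2-TZVP//B3LYP-D3(BJ)/def2-SVP in the gas phase was 7.9 kcal/mol too high.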